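`C[C@@:3]12CC[C@@H:6]([N:7]=[N:2]1)[N:8]=[N:1]2>>C[C:3]1=[N:2][N:7]=[CH:6]CC1.[N:8]#[N:1]`

`CC(=O)N(C)[C@H]1C[C@H:6]2[N:7]=[N:2][C@:3]1(C)[N:1]=[N:8]2>>CC(=O)N(C)[C@H]1C[CH:6]=[N:7][N:2]=[C:3]1C.[N:8]#[N:1]`

As drawn, from left to right, either reaction is a retro-Diels-Alder loss of dinitrogen from the bridged adduct of an azine and an alkene or allene.

One swap separates the two drawings: a hydrogen on a ring carbon of the hydrogen member is replaced, in the acetyl(methyl)amino member, by the acetyl(methyl)amino group, attached through its nitrogen. Everything else is shared. Each reactant is a bridged bicycle with C3 and C6 as bridgeheads. C3 carries a methyl group, C6 a hydrogen. Three bridges join them: N1-N8 and N2-N7, each drawn as a nitrogen-nitrogen double bond, and a two-carbon bridge. The swap sits on the bridge carbon bonded to C3, so the group is next to a reacting atom, on none of the atoms that change their bonds.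

In both reactions C3-N1 and N8-C6 break, and no bond forms between atoms that were apart. N1 and N8 leave as dinitrogen. C3-N2 rises to a double bond, C6-N7 rises to a double bond, N1-N8 rises to a triple bond, and N7-N2 drops to a single bond. The second product is a six-membered ring of C3, N2, N7, C6 and the two bridge carbons, with the methyl group on C3. In the acetyl(methyl)amino member, the group stays on its carbon beside C3.

All barriers here come from one level, B3LYP-D3(BJ)/def2-SVP, in the gas phase; no structure is optimised anew for the other kind of energy: geometries and harmonic frequencies are those of B3LYP-D3(BJ)/def2-SVP; two barriers that lie 1.0 kcal/mol or less apart count as too close to call; a barrier means, for both members, the height above the reactant at its lowest located minimum; a free energy here means 298.15 K and an ideal gas at 1 atm for every molecule.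

In electronic energy the calculation gives 9.8 kcal/mol for the hydrogen member and 9.7 kcal/mol for the acetyl(methyl)amino member; the gap, 0.1 kcal/mol, is too close to call.

In free energy, the hydrogen member has a barrier of 7.6 kcal/mol and the acetyl(methyl)amino member one of 6.3 kcal/mol: the two lie 1.3 kcal/mol apart, and the acetyl(methyl)amino member has the lower barrier.

The barriers move by -2.2 kcal/mol for the hydrogen member and by -3.4 kcal/mol for the acetyl(methyl)amino member between electronic energy and free energy; taken as the acetyl(methyl)amino member's barrier less the hydrogen member's, the gap is -0.1 kcal/mol in electronic energy and -1.3 kcal/mol in free energy, a move of 1.2 kcal/mol.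

For the 416 pairs counted in this class, which 385 reactions make up, a barrier's move has a median size of 2.2 kcal/mol, a gap's move one of 0.1 kcal/mol, and eight of ten gaps move by no more than 0.3 kcal/mol; where the gap is called in electronic energy, in 71 pairs, the order holds in free energy in 44, turns in none and is too close to call in 27; the class's count takes in this pair too.

With a further pair of the class in view, the estimate of the gap in free energy is the gap in electronic energy, to within 0.3 kcal/mol in eight cases of ten; against a gap's 0.1 kcal/mol, a barrier's own median move is 2.2 kcal/mol: twice as much or more; what is counted is what the change of the kind of energy does to a pair's gap, not the error of the harmonic treatment.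

With 1.2 kcal/mol, the move of this pair's gap lies beyond the allowance of 0.3 kcal/mol; in electronic energy the two are too close to call; in free energy the acetyl(methyl)amino member has the lower barrier.

How often such an estimate holds was counted on some computed cases of the class; for further cases it may hold less often.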